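`C#C[C:8](=[CH2:7])[CH3:4].[CH2:6]=[CH2:5]`

An ethynyl group sits on C8 of the first molecule, and C8 also carries the methylene end C7 and the methyl carbon C4, the two neighbours that take part in the change: `C#C[C:8](=[CH2:7])[CH3:4].[CH2:6]=[CH2:5]>>C#C[C:8]([CH2:7][CH2:5][CH3:6])=[CH2:4]`. A carbon-carbon bond forms, a carbon-hydrogen bond forms, a carbon-hydrogen bond breaks, a carbon-carbon single bond becomes a double bond and two carbon-carbon double bonds become single bonds: this pattern the step shares with the other members of its class, steps that start from two molecules, all from a public data set, all recomputed alike. The class takes in which changing bonds share an atom and leaves out all else in a structure; in size the members go up to 10 non-hydrogen atoms.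

The two molecules are `C#C[C:8](=[CH2:7])[CH3:4]`, a branched chain with a triple bond at one end, and ethylene, `[CH2:6]=[CH2:5]`. C7 bears two hydrogens and is double-bonded to C8. C4 is a methyl carbon with three hydrogens, and H4 is one of them. Ethylene brings two methylene carbons, C5 and C6, with nothing on them but hydrogen. H4 passes from carbon to carbon: the C4-H4 bond breaks and the C6-H4 bond forms. The other ethylene carbon, C5, bonds to the methylene end, and the C7-C5 bond forms. C5-C6 drops to a single bond, C7-C8 drops to a single bond, and C8-C4 rises to a double bond. At the saddle point the reacting atoms C4, C8, C7, C5, C6 and H4 form a ring of six atoms. What is new in the product, `C#C[C:8](=[CH2:4])[CH2:7][CH2:5][CH3:6]`, is a propyl chain on C8, ending in the methyl carbon C6, and a methylene end at C4.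

On geometries from B3LYP-D3(BJ)/def2-SVP throughout: electronic energies in the gas phase, with barriers from the separated molecules. At B3LYP-D3(BJ)/def2-SVP this step's barrier is 25.0 kcal/mol, at ωB97M-V/def2-TZVP 33.0 kcal/mol: a move by +8.0 kcal/mol. Of its class 41 steps are computed alike: for them that move has a median of +8.4 kcal/mol, and eight of ten lie between +7.5 kcal/mol and +10.1 kcal/mol: this step lies inside that span. In eight of ten or more of these steps the class's median, added to the barrier at B3LYP-D3(BJ)/def2-SVP, gave the barrier at ωB97M-V/def2-TZVP to within 1.7 kcal/mol: on a next step of the class computed alike allow for that much. With nothing added this step's barriers at B3LYP-D3(BJ)/def2-SVP and at ωB97M-V/def2-TZVP lie 8.0 kcal/mol apart; the sum with the median, 33.4 kcal/mol, is 0.4 kcal/mol off, within the allowance. This step is itself among the 41 steps counted.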